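A forecaster meeting this step had the structures, the bonds that change, the level, the medium and the question, and it had no number from the calculation. The reaction as drawn is `c1cc([C:9]2=[N:8][CH:1]C(C)(S2)C)c(cc1)O.O(C)C([CH:3]=[CH2:2])=O>>[C:9]1(c2ccccc2O)SC([C@H:1]([N:8]=1)[CH2:2][CH:3]C(=O)OC)(C)C`. The change drawn is an attack of a carbon radical on an alkene that carries an acceptor group. The ring of the substrate holds five atoms, among them one sulfur and one nitrogen. C1 is bonded to N8 and to the ring carbon that bears two methyl groups. N8 is joined to C9, which also carries the sulfur and a hydroxyphenyl group. In the methyl acrylate, C2 is the terminal methylene carbon and C3 bears the ester group. As drawn, the unpaired electron sits at C1 in the substrate and at C3 in the product. The bond that forms is C1-C2, and C2-C3, drawn double in the acrylate, drops to a single bond.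

The forecaster reasoned that the unpaired electron on C1 would be delocalised over C1, N8 and C9. It thought the electron could spread further onto the sulfur and the hydroxyphenyl ring. The forecaster argued that this stabilisation would be lost on addition, so the step should be only modestly exothermic. It judged the radical to be fairly electron-rich and the acrylate to be a good acceptor, so polar charge transfer should help somewhat. The forecaster assumed that the carbon with the two methyl groups would add some cost to the attack at C1. It expected the free energy to add only a small amount to the electronic barrier, since the two partners would be associated beforehand and would lose only soft motions. The forecaster inferred from the stabilised radical and the small driving force that the transition state should be somewhat later than for reactive alkyl radicals. It expected bond formation there to remain clearly early.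

Counting starts at the complex of both partners, with gas-phase free energy (low modes after Grimme, at 298 K and 1 atm). Both geometries and energies were computed with OrbMol v2 (a neural network potential). The calculation gives the step a barrier of 16.9 kcal/mol. The blind guess of 15.0 kcal/mol for the barrier ended up 1.9 kcal/mol too low. The two sides of the step differ by a -4.5 kcal/mol reaction energy, between the minima at either end. One arrangement and conformer of the partners was followed, and a lower one may exist.

The geometries come next, bond by bond. The alkene bond of the acrylate has C2-C3 at 1.32 Å at the path's start, C2-C3 at 1.37 Å in the transition state and C2-C3 at 1.48 Å at the end of the path. In the ring, the computed structures have N8-C1 at 1.30 Å at the start of the path, N8-C1 at 1.37 Å in the transition structure and N8-C1 at 1.46 Å at the product end. The neighbouring ring bond shows a C9-N8 length of 1.35 Å at the reactant end, C9-N8 at 1.31 Å in the transition state and C9-N8 at 1.28 Å at the product end. The new bond remains. The optimised product has C1-C2 of length 1.55 Å at the product end of the path. The saddle point has C1-C2 at 2.15 Å in the transition structure. The forecast of 2.20 Å for C1-C2 ended up 0.05 Å too long. The potential aims to copy ωB97M-V in def2-TZVPD. Not drawn is a hydrogen bond at all three points, from a hydroxyl hydrogen of the substrate to N8.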